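In `O[CH:3]=[O:6].C=[C:2]=[C:9](C)C>>C=[C:2]1[CH:3](O)[O:6][C:9]1(C)C`, C2-C3 and C9-O6 have to be made, while C9-C2 and C3-O6 each drop to a single bond. A carbon-carbon bond forms, a carbon-oxygen bond forms, a carbon-carbon double bond becomes a single bond and a carbon-oxygen double bond becomes a single bond: this pattern the step shares with the other members of its class, steps that start from two molecules, all from a public data set, all recomputed alike. In the steps of one class the same bonds change and the same ones share an atom; the members have at most 10 non-hydrogen atoms. One partner, `[O:6]=[CH:3]O`, is formic acid. Its carbon C3 bears one hydrogen and a hydroxyl group and is doubly bonded to the oxygen O6. The other partner, `C=[C:2]=[C:9](C)C`, is an allene, a chain of three carbons joined by two double bonds. Its central atom C2 bears no hydrogen; one end of the chain is a methylene group, and the other end is C9, which carries two methyl groups. The carbonyl carbon C3 pairs with the central allene carbon C2, and the carbonyl oxygen O6 pairs with C9, the chain end with the methyl groups. At the saddle point the reacting atoms C2, C3, O6 and C9 form a ring of four atoms. New in the product is a four-membered oxetane ring of C2, C3, O6 and C9: C2 bears an exocyclic double bond to the methylene carbon, C3 its hydrogen and hydroxyl group, and C9 its two methyl groups, while O6 is the ring oxygen. Gas phase, electronic energies, barriers from the separated molecules; the geometries come from B3LYP-D3(BJ)/def2-SVP. This step's barrier reads 51.6 kcal/mol at M06-2X/def2-TZVP and 48.9 kcal/mol at ωB97M-V/def2-TZVP, a move by -2.7 kcal/mol. Of its class 193 steps are computed alike: for them that move has a median of -1.5 kcal/mol, and eight of ten lie between -2.3 kcal/mol and -0.9 kcal/mol: this step lies under the lower end of that span. For a next step of this class computed alike, add the class's median to its barrier at M06-2X/def2-TZVP and allow 0.8 kcal/mol either way for the barrier at ωB97M-V/def2-TZVP: in the class itself that held for eight of ten or more of the steps. With nothing added this step's barriers at M06-2X/def2-TZVP and at ωB97M-V/def2-TZVP lie 2.7 kcal/mol apart; with the median added the sum reads 50.1 kcal/mol and misses by 1.2 kcal/mol: outside the allowance. This step belongs to the 193 steps counted.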